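The ring to keep in view is the one the reacting atoms form at the saddle point of `Br[C:3]([CH:6]=[CH2:5])=[CH2:2].C/[N:9]=[CH:1]/c1ccoc1>>C[N:9]1[CH2:2][C:3](Br)=[CH:6][CH2:5][C@H:1]1c1ccoc1`: six atoms, running C1, N9, C2, C3, C6, C5 and back to C1. On the left, `[CH2:5]=[CH:6][C:3](=[CH2:2])Br` is a chain of four carbons, C2, C3, C6 and C5, with C2 and C5 as the two methylene ends and the bromine on C3. Its partner `C/[N:9]=[CH:1]/c1ccoc1` has a methyl group on N9 and the five-membered oxygen ring on C1. On the right stands `C[N:9]1[CH2:2][C:3](Br)=[CH:6][CH2:5][C@H:1]1c1ccoc1`, a six-membered ring holding nitrogen, and C3 still carries its bromine.

Reading across the arrow: two bonds form, C5-C1 and C2-N9. C5-C6 drops to a single bond, C3-C2 drops to a single bond, C1-N9 drops to a single bond, and C6-C3 rises to a double bond.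

As drawn, from left to right, this step is a hetero-Diels-Alder reaction of a diene with a heterodienophile.

The transition state is endo. The saddle point and the minima on both sides were optimised at B3LYP-D3(BJ)/def2-SVP in gas phase, and that is the geometry's own level; every other level here is a single point on those geometries.

What to pin down: how high is the barrier at the geometry's own level? What does it come to at each of the other levels, and how far does each differ from the first? And what is the reaction energy at each?

One convention for all of this: unless the sentence names something else, read every energy as electronic energy at B3LYP-D3(BJ)/def2-SVP in the gas phase and every barrier as measured from the separated molecules.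

Starting point for these notes: the calculation gives a barrier of 18.2 kcal/mol at B3LYP-D3(BJ)/def2-SVP in the gas phase, in electronic energy, above the separated molecules. For the step from end to end, it has a -32.2 kcal/mol reaction energy at B3LYP-D3(BJ)/def2-SVP in the gas phase, in electronic energy, between the separate, relaxed molecules of the two sides.

Now the functionals, one after another on the same basis set. The first single point on these geometries yields a barrier of 16.0 kcal/mol at PBE0-D3(BJ)/def2-SVP//B3LYP-D3(BJ)/def2-SVP in the gas phase, in electronic energy, above the separated molecules. The step itself comes out with a -42.1 kcal/mol reaction energy at PBE0-D3(BJ)/def2-SVP//B3LYP-D3(BJ)/def2-SVP in the gas phase, in electronic energy, between the separate, relaxed molecules of the two sides. From B3LYP-D3(BJ)/def2-SVP to PBE0-D3(BJ)/def2-SVP//B3LYP-D3(BJ)/def2-SVP the barrier, counted from the separated molecules, falls by 2.2 kcal/mol; both barriers are in electronic energy in the gas phase.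

Next on the list is another single point on the geometries from above. This one returns a barrier of 21.2 kcal/mol at ωB97X-D/def2-SVP//B3LYP-D3(BJ)/def2-SVP in the gas phase, in electronic energy, above the separated molecules. The whole step carries a -40.5 kcal/mol reaction energy at ωB97X-D/def2-SVP//B3LYP-D3(BJ)/def2-SVP in the gas phase, in electronic energy, between the separate, relaxed molecules of the two sides. From B3LYP-D3(BJ)/def2-SVP to ωB97X-D/def2-SVP//B3LYP-D3(BJ)/def2-SVP the barrier, counted from the separated molecules, rises by 3.0 kcal/mol; both barriers are in electronic energy in the gas phase.

The remaining entry changes the basis set, still on the same geometries. This saddle point now carries a barrier of 25.5 kcal/mol at ωB97X-D/def2-TZVP//B3LYP-D3(BJ)/def2-SVP in the gas phase, in electronic energy, above the separated molecules. For the two sides of the step there is a -32.9 kcal/mol reaction energy at ωB97X-D/def2-TZVP//B3LYP-D3(BJ)/def2-SVP in the gas phase, in electronic energy, between the separate, relaxed molecules of the two sides. From B3LYP-D3(BJ)/def2-SVP to ωB97X-D/def2-TZVP//B3LYP-D3(BJ)/def2-SVP the barrier, counted from the separated molecules, rises by 7.3 kcal/mol; both barriers are in electronic energy in the gas phase.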